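The problem concerns the step `C/C(N)=C\N[CH:9](C)[OH:7]>>C/C(N)=C\N[C:9](C)=[O:7].[H][H]`, in which the reactant `C/C(N)=C\NC(C)O` gives the product `CC(=O)N/C=C(\C)N` and a molecule of dihydrogen. On the convention of the answer: the level is B3LYP-D3/TZVP in the gas phase and the energies are given in electronic energy, unless something else is named; a barrier is counted from the reactant as the data set optimised it on its own. Bond orders and charges are ours, at B3LYP-D3(BJ)/def2-SVP on the geometries of the RGD1 data set; the energies are that set's own, at B3LYP-D3/TZVP; the set assigned the saddle point to this reaction with a trained classifier, and it reports no path followed from it at a DFT level. How high is the barrier, and where between reactant and products does the transition state stand?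

The solution begins with the drawn structures. In the reactant, C9 carries a methyl group, a nitrogen atom, the hydrogen H9 and the hydroxyl oxygen O7, which in turn bears H7. In the products H7 and H9 are bonded to each other, and C9 and O7 share a double bond. Two bonds therefore break, C9-H9 and O7-H7. One bond, H7-H9, forms. C9-O7 rises to a double bond. The four reacting atoms C9, H9, H7 and O7 close a ring of four at the saddle point.

What height would one assign to such a barrier from the structures alone? The forecaster reasoned that a four-centre expulsion of dihydrogen is costly because the two departing hydrogens would meet with poor orbital overlap. It reasoned further that the nitrogen on C9 would feed electron density toward the forming carbonyl group, so that the barrier should come out below that of a simple alcohol. For this case the calculation gives a 67.5 kcal/mol barrier in electronic energy at B3LYP-D3/TZVP in the gas phase (above the reactant as the data set optimised it on its own). On the barrier: the blind forecast of 78.0 kcal/mol for the barrier in electronic energy at B3LYP-D3/TZVP in the gas phase (above the reactant as the data set optimised it on its own) lies 10.5 kcal/mol over the calculated value. The two sides are compared by a 2.9 kcal/mol reaction energy in electronic energy at B3LYP-D3/TZVP in the gas phase (between the molecules of the two sides, each as the data set optimised it on its own). For the way back the calculation gives a reverse barrier in electronic energy at B3LYP-D3/TZVP in the gas phase (above the separate products, each as the data set optimised it on its own) that comes to 64.6 kcal/mol.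

The next question is the geometry of the four-membered ring. The forecaster pictured a hydrogen pair already close to the separation of formed dihydrogen. It expected the bond from O7 to H7 to be clearly stretched as well. The saddle point of the calculation shows lengths of 1.32 Å for H7-H9 and 2.06 Å for C9-H9 and 1.08 Å for O7-H7 at the transition state. On the new bond between the hydrogens: the forecast of 0.98 Å for H7-H9 is 0.34 Å shorter than the calculated value. On the bond from oxygen to hydrogen: the forecast of 1.30 Å for O7-H7 is 0.22 Å longer than the calculated value.

How far has each bond changed at the saddle point? A word on the terms comes here: by bond order is meant the Wiberg bond order in the IAO basis, by charge the IAO charge, at B3LYP-D3(BJ)/def2-SVP on the data set's geometries. For the two breaking bonds, the bond order of C9-H9 at the transition state, 0.17, is smaller than that of O7-H7, 0.53. In shares of the change, C9-H9 has made 81% of its change in bond order at the transition state, and O7-H7 has made 39% of its change in bond order. For the forming bond, H7-H9 has made 27% of its change in bond order. The carbon-oxygen pair shows a C9-O7 bond order of 1.15.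

The charges describe how the two hydrogens differ in this one picture. The calculation finds H9 with a charge of -0.51 e and H7 with a charge of 0.30 e. The heavy atoms of the ring appear as C9 with a charge of 0.47 e and O7 with a charge of -0.55 e.

The position of the transition state remains to be placed. Averaged over the bonds, the three forming and breaking bonds have made 49% of their change in bond order on average. By this count the transition state is central.

The answer: a barrier of 67.5 kcal/mol in electronic energy at B3LYP-D3/TZVP in the gas phase (above the reactant as the data set optimised it on its own); a central transition state.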